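Begin with the drawn structures: `c1(=O)n(ncc(=O)[nH]1)-c1cc(c(cc1)C)C(=O)NCC1([OH:9])CCCCCC1.CC(C)[C:5]([n+:6]1ccc(N2CCCC2)cc1)=O.O=C([O-:1])C>>C1CCCCC(C1)([O:9][C:5](=O)C(C)C)CNC(c1c(C)ccc(-n2c([nH]c(=O)cn2)=O)c1)=O.O=C(C)[OH:1].c1cc(cc[n:6]1)N1CCCC1`. The substrate carries its hydroxyl group, O9 with H9, on a ring carbon. The isobutyryl pyrrolidinopyridinium has its carbonyl carbon C5 on the positively charged ring nitrogen N6, and the acetate bears the negative charge on O1. As drawn, the step is an acyl transfer from an acyl pyridinium ion to an alcohol, with a carboxylate taking the proton. O9-C5 and H9-O1 form; C5-N6 and O9-H9 break. What must a reader ask at this point? Three things: the height of the barrier, and the lengths of C5-N6 and O9-H9 in the transition state.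

The forecaster was given the drawings, the bonds that change, the method and what was asked, and no number. The forecaster expected the acetate to lie close to the cation and the hydroxyl group in the reactants, and it reasoned that only part of that stabilisation should be lost at the transition state. The forecaster reasoned that the pyrrolidine donor would weaken the electrophilicity of the acylpyridinium and raise the barrier a little. The forecaster judged that the branching beside both reacting centres would cost energy too. The forecaster argued that acetate in the gas phase would be a very strong base, and that this should make the hydroxyl group strongly nucleophilic. The forecaster concluded that this strong base should offset those costs. For the geometry, the forecaster expected one concerted event, since pyridine should be an excellent leaving group once the oxygen had donated electron density. It pictured a nearly tetrahedral C5 with C5-N6 stretched but the leaving group only partly released. The forecaster reasoned that the proton should have moved far toward the acetate, because acetate in the gas phase should be so basic and alkoxide character should drive the attack. It thought O9-H9 should be clearly elongated.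

What can test all this? The origin of the energies and geometries is OrbMol v2, which is a neural network potential. The potential stands in for ωB97M-V/def2-TZVPD. A small network taught on like steps at the potential's target DFT level corrected each electronic energy. The zero is the starting minimum, in gas-phase electronic energy; at the start of the path the molecules lie together as one complex. For the whole step the calculation returns a reaction energy that comes to -5.1 kcal/mol, from one end of the path to the other, the products lying together as one complex. What is the barrier? The calculation gives a barrier that comes to 13.3 kcal/mol. The blind guess of 11.0 kcal/mol for the barrier lies 2.3 kcal/mol under the calculated value. Just one starting conformer and arrangement of the partners was followed.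

Now the geometry, and a definition is needed for it: the Wiberg bond orders are those of GFN2-xTB. What length does C5-N6 have? The two structures show C5-N6 measuring 1.47 Å at the path's reactant end and C5-N6 at 1.56 Å at the saddle. The guess of 1.72 Å for C5-N6 is 0.16 Å longer than the calculated value. Beside that length stands a C5-N6 bond order of 0.77.

And the bond that forms at C5? The computed structure has O9-C5 of length 1.84 Å at the saddle and an O9-C5 bond order of 0.45. The ester carries O9-C5 of length 1.39 Å in the path's last minimum.

Where does the proton stand with respect to O1? The computed saddle point holds H9-O1 at 1.07 Å at the saddle point and an H9-O1 bond order of 0.61. Next comes H9-O1 at 0.98 Å at the path's product end.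

The open question is what remains of O9-H9. Its bond count comes to an O9-H9 bond order of 0.21 at the transition state. The two lengths are O9-H9 at 1.00 Å at the reactant end of the path and O9-H9 at 1.43 Å in the transition structure. The guess of 1.25 Å for O9-H9 is 0.18 Å shorter than the calculated value. The electronic energies hold no zero-point energy, while a hydrogen moves in this step. The drawing leaves out a hydrogen bond from a hydrogen on nitrogen that stays on its atom to an oxygen (two bonds from O1), present at all three points. At the end of this path the pyridine has left the carbon; a shallow tetrahedral adduct on the way is not ruled out at the reference level.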